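`CCOC(=O)C[c:8]1[n:4][n:9][n:3](C)[n:5]1`

Which bonds change in this step, between which labelled atoms, and what stands on each side of it? C8 carries a methylene group bonded to the carbonyl carbon of an ethyl ester, and N3 carries a methyl group, in the reaction `CCOC(=O)C[c:8]1[n:4][n:9][n:3](C)[n:5]1>>CCOC(=O)C[C:8]#[N+:5][N-:3]C.[N:4]#[N:9]`. As drawn, from left to right, this step is a loss of dinitrogen from a 2-substituted tetrazole to a nitrile imine. The tetrazole is a five-membered ring of one carbon and four nitrogens, and as drawn it bears no formal charge. Its ring atoms run C8, N4, N9, N3, N5 and back to C8, with N5 standing between the two substituted atoms. Two bonds break as drawn: C8-N4 and N3-N9, one at each end of the pair N4 and N9. That pair leaves the ring as dinitrogen, a neutral molecule in which N4-N9 is drawn as a triple bond. C8, N5 and N3 make up the open chain of the nitrile imine, with the ester side chain at the carbon end and the methyl group at the nitrogen end. C8-N5 is a ring bond on the left and a triple bond on the right. N5 bears a formal positive charge and N3 a formal negative charge. The product side has no bond between atoms that are apart on the left. Each reaction energy is taken between the separate, relaxed molecules of the two sides; the two levels differ in how the energy is computed, not in the structures: the geometries are those of B3LYP-D3(BJ)/def2-SVP; electronic energies in the gas phase are used throughout. At M06-2X/def2-TZVP this step's reaction energy is 24.9 kcal/mol; at ωB97M-V/def2-TZVP it is 28.1 kcal/mol; the shift is +3.2 kcal/mol. In this class, with 274 steps counted, the median shift is +3.6 kcal/mol and eight of ten fall between +3.0 kcal/mol and +5.4 kcal/mol; this step, one of those counted, lies inside that span. On a further step of the class, the reaction energy at ωB97M-V/def2-TZVP is estimated as the one at M06-2X/def2-TZVP plus 3.6 kcal/mol; 1.8 kcal/mol is the margin, that span's farthest reach from its median; such a margin covers the move from one level to the other and says nothing of the error left at the second. This step by the rule: 24.9 kcal/mol plus 3.6 kcal/mol comes to 28.5 kcal/mol; the value computed at ωB97M-V/def2-TZVP is 28.1 kcal/mol, a gap of 0.4 kcal/mol, inside the margin.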